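`CC(=O)c1ccc(/[C:5]([CH:2]=[O:4])=[C:8](\C)[CH3:7])cc1`

An aldehyde group, a benzene ring and two methyl groups surround the carbon-carbon double bond of the reactant. C2 is the aldehyde carbon, doubly bonded to O4 and bearing one hydrogen, and it is attached to C5. C5 also bears the benzene ring, which has an acetyl group para to C5, and C5 is doubly bonded to C8. C8 bears the two methyl groups, and one of them, C7, holds the hydrogen H7. The reaction as drawn is `CC(=O)c1ccc(/[C:5]([CH:2]=[O:4])=[C:8](\C)[CH3:7])cc1>>CC(=O)c1ccc(/[C:5](=[CH:2]/[OH:4])[C:8](C)=[CH2:7])cc1`. As drawn, from left to right, this step is a [1,5] sigmatropic shift of hydrogen from a methyl group, cis to the carbonyl group, to the oxygen of an enone or enal, giving a dienol.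

The reactant is an aryl-substituted enal whose alkene carbons C5 and C8 carry no hydrogen. The product is a dienol with a hydroxyl group on C2. On the product side the H7-O4 bond is new and the H7-C7 bond is gone: H7 passes from C7 to O4, the two ends of a chain that runs through C8, C5 and C2. C7 has three hydrogens in the reactant and two in the product, and O4 has none in the reactant and one in the product. C7-C8 rises to a double bond and C5-C2 rises to a double bond, while C8-C5 drops to a single bond and C2-O4 drops to a single bond. In the product, C5 and C2 are the two ends of one double bond, with the ring on C5 and the hydroxyl group on C2. C7 is a methylene end, and C8 stands between C7 and C5.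

Reaction energies are differences between the reactant and the product, each at its lowest located minimum; electronic energies in the gas phase are used throughout; one set of geometries, optimised at B3LYP-D3(BJ)/def2-SVP, serves both levels. This step's reaction energy is 4.7 kcal/mol at M06-2X/def2-TZVP and 6.6 kcal/mol at ωB97M-V/def2-TZVP, a shift of +1.9 kcal/mol. Within the class, over 153 counted steps, the median shift is +1.8 kcal/mol, with eight of ten between +1.5 kcal/mol and +2.0 kcal/mol; this step is among those counted and lies inside that span. For a further step of this class, add 1.8 kcal/mol to the value at M06-2X/def2-TZVP, and the result estimates that step's reaction energy at ωB97M-V/def2-TZVP, give or take 0.3 kcal/mol, that span's farthest reach from its median; what the margin covers is the shift's spread among the counted steps, not the error of either level. Worked on this step, 4.7 kcal/mol plus 1.8 kcal/mol makes 6.5 kcal/mol; the value computed at ωB97M-V/def2-TZVP is 6.6 kcal/mol, a gap of 0.1 kcal/mol, inside the margin.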